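Which bonds have to be made and broken in `C[SiH:7](C)[CH2:2][C:9](c1ncco1)=[O:6]>>C[SiH:7](C)[O:6][C:9](c1ncco1)=[CH2:2]`?

The bond to be made is Si7-O6, and the bond to be broken is Si7-C2. As drawn, from left to right, this step is a 1,3-shift of a silyl group from carbon to oxygen. Let us take the reactant atom by atom, starting at the silicon. Si7 carries two methyl groups and one hydrogen, and its fourth bond goes to C2. C2 is a methylene carbon: it bears two hydrogens and links Si7 to C9. C9 is a carbonyl carbon, double-bonded to O6, and its third neighbour is a carbon of the oxazole ring. The molecule as drawn is a ketone with a silyl group on the carbon next to the carbonyl. O6 has C9 as its sole neighbour. The oxazole is a ring of five atoms: three carbons, one nitrogen and one oxygen. The ring carbon bonded to the carbonyl carbon stands between the ring nitrogen and the ring oxygen.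

Now read across the arrow. The drawn structures show two further bonds changing in this same step: C2-C9 rises to a double bond, and C9-O6 drops to a single bond. The two methyl groups and the hydrogen are on the silicon on both sides of the arrow, the two hydrogens are on C2 on both sides, and the ring is drawn alike on both sides. The product is a silyl enol ether. New in it are the silicon-oxygen link, which leaves O6 bearing Si7 and C9, and the carbon-carbon double bond, which makes C2 a methylene end attached to C9.

B3LYP-D3(BJ)/def2-SVP, gas phase, for energies, geometries and harmonic frequencies alike; in this class one molecule passes through the saddle point, and both barriers count from the reactant at its lowest located minimum. The energy that vibrations keep at absolute zero, the zero-point energy, differs between starting point and saddle point: that difference is added. In electronic energy 36.8 kcal/mol, with zero-point energy 35.7 kcal/mol: this reaction's correction comes to -1.1 kcal/mol. Four in five of 135 counted reactions of the class show a correction from -1.2 kcal/mol to -0.8 kcal/mol, median -1.0 kcal/mol. For a further reaction of the class: its electronic barrier less 1.0 kcal/mol, margin 0.2 kcal/mol: enough in at least four of five counted reactions. Here: 35.8 kcal/mol with the median correction, 35.7 kcal/mol by the calculation: 0.1 kcal/mol apart, inside the margin.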